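A: Take the step as drawn: `[O:11]=[CH:1]c1coc2c1cccc2.O=[C:2]([C@@H]1CCC[N:6]1/[CH:10]=[CH:4]/C)[OH:3]>>C[C@H:4](/[CH:10]=[N+:6]1/[C@H]([C:2](=O)[O-:3])CCC1)[C@H:1]([OH:11])c1coc2ccccc12`. C1 is the aldehyde carbon, double-bonded to O11 and set on the furan ring of the benzofuran. C4 bears a methyl group and is double-bonded to C10. C10 sits on N6, the ring nitrogen of the proline unit. The carboxylic acid of that unit holds H3 on O3.

B: Which bonds change?

A: Two bonds form, C1-C4 and O11-H3, and H3-O3 breaks. C10-C4 turns into a single bond, N6-C10 rises to a double bond, and O11-C1 drops to a single bond. In the product N6 carries the positive charge and O3 the negative one. What happens here is an addition of a proline enamine to an aldehyde.

B: What would one expect for the barrier from these structures alone?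

A: The forecaster reasoned that conjugation with the benzofuran ring would make the aldehyde somewhat less electrophilic. That should raise the barrier modestly. The forecaster expected the contact between the acid and the aldehyde oxygen, and dispersion between the partners, to offset much of the intrinsic cost.

B: And the energy of the whole step?

A: The forecaster argued that trading a carbon-oxygen pi bond for a carbon-carbon sigma bond would be favourable. It judged that a zwitterion in the gas phase would cost considerable charge-separation energy. Close contact between the carboxylate and the iminium should repay part of that. It concluded that the step should be downhill.

B: Then what does the calculation say about the barrier?

A: Counting starts at the separate molecules, in gas-phase electronic energy, unless noted. The origin of coordinates and energies is OrbMol v2, a neural network potential. The saddle point shows a barrier that comes to 9.4 kcal/mol in electronic energy above the isolated molecules. The blind forecast of 5.0 kcal/mol for the barrier in electronic energy above the isolated molecules came out 4.4 kcal/mol too low. The path began from a single starting conformer.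

B: That is bare electronic energy. What comes with free energy?

A: The treatment of low modes after Grimme gives each vibration an entropy between that of a harmonic oscillator and that of a free rotor, closer to the rotor the softer the vibration, while zero-point energy and enthalpy stay harmonic. With it the calculation arrives at a barrier that comes to 24.0 kcal/mol in free energy (low modes after Grimme, 1 atm and 298 K) above the separate molecules.

B: And what other zero is there besides the isolated molecules?

A: The bound pair of partners is the other one. From the complex of the two partners the electronic barrier is 11.5 kcal/mol higher than from the separated molecules. From there the saddle point has a barrier that comes to 20.9 kcal/mol in electronic energy above the complex of the two partners. In free energy it has a barrier that comes to 20.8 kcal/mol in free energy above the complex of the two partners.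

B: Where does the step lead?

A: The step has a reaction energy of 1.8 kcal/mol in electronic energy from one end of the path to the other (from the complex, not from the separate molecules). It also has a reaction energy of -9.8 kcal/mol in electronic energy between the isolated, relaxed molecules of the two sides. The blind forecast of -7.0 kcal/mol for the reaction energy in electronic energy between the isolated, relaxed molecules of the two sides was 2.8 kcal/mol too high. The potential approximates ωB97M-V with def2-TZVPD. The energy of the saddle point was lowered by three tenths of a kcal/mol, to agree with DFT on like steps. The electronic energies contain no zero-point energy, while a hydrogen moves in this step.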